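Two reactions are drawn, the 4-(methoxycarbonyl)phenyl member `COC(=O)c1ccc([C:9]#[N+:2][CH-:7][C:1](C)=[CH2:4])cc1>>COC(=O)c1ccc([C:9]2=[N:2][CH:7]=[C:1](C)[CH2:4]2)cc1` and the 2-methoxyphenyl member `COc1ccccc1[C:9]#[N+:2][CH-:7][C:1](C)=[CH2:4]>>COc1ccccc1[C:9]1=[N:2][CH:7]=[C:1](C)[CH2:4]1`. Each of the two reactions drawn here, read from left to right, is a 1,5-electrocyclisation of a C-vinyl nitrile ylide.

Both reactants share one reacting chain: C9 is triple-bonded to N2, N2 is singly bonded to C7, C7 is singly bonded to C1, and C1 is double-bonded to the methylene end C4. As drawn, N2 bears a formal positive charge and C7, which carries one hydrogen, a formal negative charge. C1 also carries a methyl group in both members. The new bond C9-C4 forms between the two ends of the chain and closes the ring. C9-N2, triple in the reactant, is double in the product. C1-C4 drops to a single bond, and C7-C1 rises to a double bond. No bond breaks as drawn. The one changed group is the aryl group on C9, an atom that gains a bond. In the 4-(methoxycarbonyl)phenyl member, the benzene ring on C9 carries a methoxycarbonyl group at the para position, opposite the ring carbon bonded to C9. In the 2-methoxyphenyl member, that benzene ring carries a methoxy group at the ortho position, next to the ring carbon bonded to C9. Each product is a neutral five-membered ring of four carbons and one nitrogen, with one carbon-nitrogen double bond, one carbon-carbon double bond and a methylene group, and it keeps its member's aryl group on the carbon of the carbon-nitrogen double bond.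

Gaps of 1.0 kcal/mol or less are left uncalled; the barriers are given in electronic energy, in the gas phase; the zero of both barriers is the reactant at its lowest located minimum; no structure is optimised anew for either level: the geometries are those of B3LYP-D3(BJ)/def2-SVP. For the 4-(methoxycarbonyl)phenyl member the barrier at B3LYP-D3(BJ)/def2-SVP is 12.6 kcal/mol, for the 2-methoxyphenyl member it is 15.0 kcal/mol; the gap is 2.4 kcal/mol, and the lower barrier is the 4-(methoxycarbonyl)phenyl member's. At ωB97M-V/def2-TZVP, the 4-(methoxycarbonyl)phenyl member has a barrier of 10.4 kcal/mol and the 2-methoxyphenyl member one of 12.5 kcal/mol; between the two lies a gap of 2.1 kcal/mol, the 4-(methoxycarbonyl)phenyl member being the lower. The 4-(methoxycarbonyl)phenyl member's barrier moves by -2.2 kcal/mol from B3LYP-D3(BJ)/def2-SVP to ωB97M-V/def2-TZVP, the 2-methoxyphenyl member's by -2.5 kcal/mol; the gap between the two, counted as the 2-methoxyphenyl member's barrier less the 4-(methoxycarbonyl)phenyl member's, changes from +2.4 kcal/mol to +2.1 kcal/mol, by 0.3 kcal/mol. Across 112 counted pairs of 98 reactions in this class, a single barrier moves by a median of 2.3 kcal/mol, the gap of a pair by a median of 0.4 kcal/mol, signs left aside; eight of ten gaps stay within 0.8 kcal/mol; where the gap is called at B3LYP-D3(BJ)/def2-SVP, in 57 pairs, the order holds at ωB97M-V/def2-TZVP in 44, turns in none and is too close to call in 13; the count takes in this pair too. Where a further pair of the class comes in, take the gap at B3LYP-D3(BJ)/def2-SVP as the estimate of the gap at ωB97M-V/def2-TZVP, usually to within 0.8 kcal/mol; against a gap's 0.4 kcal/mol, a barrier's own median move is 2.3 kcal/mol: twice as much or more; none of these numbers says how accurate either level is. With 0.3 kcal/mol, the move of this pair's gap lies within the allowance of 0.8 kcal/mol; and the order stands: the lower barrier is the 4-(methoxycarbonyl)phenyl member's at B3LYP-D3(BJ)/def2-SVP and at ωB97M-V/def2-TZVP.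

How often such an estimate holds was counted on some computed cases of the class; for further cases it may hold less often.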